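Start with what sits at the reacting atoms in `C[CH:7]([NH:3][NH:6]O)[CH:8](C)C>>C[CH-:7]/[NH+:3]=[N:6]/O.C[CH2:8]C`: on the left side, C7 carries a methyl group and a hydrogen, C8 carries two methyl groups and a hydrogen, N6 carries a hydroxyl group and H6, and N3, with a hydrogen of its own, links C7 to N6. The bonds that change in this step: a carbon-hydrogen bond forms, a carbon-carbon bond breaks, a hydrogen-nitrogen bond breaks and a nitrogen-nitrogen single bond becomes a double bond; the members of its class, steps that start from one molecule, drawn from a public data set and recomputed here, share this pattern. Of a structure only the changing bonds, and which of them have an atom in common, decide on membership; 10 non-hydrogen atoms is the largest member's size. The reactant is one neutral open chain, and its two nitrogens are joined by a single bond. One molecule goes in and two come out. C7-C8 breaks, which cuts the isopropyl unit away from the carbon next to N3. N6-H6 breaks as well, and C8-H6 is the new bond. In the reactant, N6 and C8 are three bonds apart, through N3 and C7. The departing fragment is propane, `C[CH2:8]C`, with C8 as its central carbon. The other product, `C[CH-:7]/[NH+:3]=[N:6]/O`, is new in its nitrogen-nitrogen double bond: N3 now bears a formal positive charge beside its hydrogen, C7 bears a formal negative charge, and N6 bears the hydroxyl group and no hydrogen. The two formal charges sit on neighbouring atoms. In this class one molecule passes through the saddle point; its barriers here are measured from the minimum at the reactant end of the path, at B3LYP-D3(BJ)/def2-SVP, gas phase, on that level's own geometries and harmonic frequencies. To the electronic barrier is added the change in zero-point energy, the energy that a molecule's vibrations keep even at absolute zero. A correction of -5.3 kcal/mol leads from this step's barrier of 71.2 kcal/mol in electronic energy to 65.9 kcal/mol with zero-point energy. -5.3 kcal/mol is the median correction over 51 of the class's steps, and -6.0 kcal/mol to -4.7 kcal/mol holds four in five of them; the step told here lies inside that range. With 5.3 kcal/mol taken off, the electronic barrier met the barrier with zero-point energy within 0.7 kcal/mol in at least four of five counted steps; the same serves for a further step of the class. For this step the median correction gives 65.9 kcal/mol, the computed barrier 65.9 kcal/mol: a gap of 0.0 kcal/mol, inside the margin.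

How often such an estimate holds was counted on some computed cases of the class; for further cases it may hold less often.

With the geometries unchanged, a better level, ωB97M-V/def2-TZVP, gives this step an electronic barrier of 79.0 kcal/mol.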